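Student: In `N#CC[N:6]=[N+:8]=[N-:2].OC[C:3]#[CH:9]>>N#CC[n:6]1[n:8][n:2][c:3](CO)[cH:9]1`, which bonds change between the azide and the alkyne, and how high is the barrier of this step?

Tutor: Begin with the groups on the reacting atoms, as drawn. In the azide, N6 is the end nitrogen that bears a cyanomethyl group; it is double-bonded to the central N8, which carries the formal plus charge, and N2 at the other end carries the formal minus charge and has no substituent. In the alkyne, C3 and C9 are joined by a triple bond; C3 bears a hydroxymethyl group, and C9 is the terminal carbon with its one hydrogen.

The step drawn here, read from left to right, is a 1,3-dipolar cycloaddition of an azide to an alkyne.

Now pair the ends of the two molecules. Two new bonds form, N6-C9 and N2-C3, one from each end of the azide to one carbon of the alkyne. The product holds a new ring of five atoms, with N6 still bearing the cyanomethyl group, C3 the hydroxymethyl group and C9 its hydrogen, while N8 and N2 bear no substituent.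

Both barriers count from the separated molecules, at B3LYP-D3(BJ)/def2-SVP in the gas phase, with geometries and harmonic frequencies of that level; in this class two molecules meet at the saddle point. A barrier with zero-point energy is the electronic barrier plus the change in the energy that vibrations retain at absolute zero. With zero-point energy the barrier of this step reads 12.2 kcal/mol, in electronic energy 11.2 kcal/mol: they differ by the correction, +1.0 kcal/mol. +0.7 kcal/mol is the median correction over 177 of the class's steps, and +0.5 kcal/mol to +0.9 kcal/mol holds four in five of them; the step told here lies over that range. With only the electronic barrier of a further step in hand: add 0.7 kcal/mol, keep 0.2 kcal/mol as margin; at least four of five counted steps lay inside. Applied here the rule yields 11.9 kcal/mol, the calculation 12.2 kcal/mol; that leaves 0.3 kcal/mol, which is outside the margin.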